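A: Begin with what the forecaster could see. It had the reactant `O[C@:2]1([O:1][CH3:7])C[NH:4]1`, the product `O[C:2](C[NH:4][CH3:7])=[O:1]`, the bonds that change, the level and the medium. It saw no number of the calculation.

B: What do the drawings say by themselves?

A: In the reactant C2 sits in a three-membered ring with N4 and a methylene carbon. C2 also bears a hydroxyl group and the methoxy oxygen O1, and O1 bears the methyl carbon C7. In the product the ring is open and the methyl group stands on nitrogen. N4-C2 breaks, C7-O1 breaks, C7-N4 forms, and C2-O1 rises to a double bond. The reacting atoms C7, O1, C2 and N4 make a ring of four.

B: How did the forecaster get from there to a barrier?

A: The forecaster reasoned that a methyl group handed over inside a four-membered arrangement could not reach a good backside alignment. It thought that such a shift of a saturated carbon should be intrinsically costly. It expected the opening of the small ring and the incipient carbonyl group to stabilise the transition state somewhat, so the barrier would be high but below that of a plain methyl shift.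

B: And the geometry?

A: The forecaster pictured the methyl carbon roughly equally placed between the two heteroatoms, with both partial bonds expected to be long. It guessed that the bond to oxygen would be stretched and that the forming bond to nitrogen would be slightly longer. The forecaster judged the methyl transfer to be the hard part, with the ring opening expected to go along with it, so the transition state should be central.

B: Then the saddle point. Where does the methyl carbon stand?

A: The calculation gives lengths of 1.49 Å for N4-C2 and 2.14 Å for C7-O1 and 2.15 Å for C7-N4 at the transition state.

B: Lengths alone do not tell how much bonding remains. What are the conventions?

A: For what comes next, bond orders are Wiberg bond orders in the IAO basis and charges are IAO charges, at B3LYP-D3(BJ)/def2-SVP on the data set's geometries. At the methyl carbon the calculation gives a bond order of 0.42 for C7-O1 at the transition state and a bond order of 0.43 for C7-N4. On the ring bond: the bond order of C7-O1 at the transition state, 0.42, is smaller than that of N4-C2, 0.82.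

B: And as shares of each bond's change?

A: On the two breaking bonds: C7-O1 has made 57% of its change in bond order at the transition state, and N4-C2 has made 18% of its change in bond order. On the forming bond: C7-N4 has made 42% of its change in bond order. Over all three, the three forming and breaking bonds have made 39% of their change in bond order on average.

B: So the methoxy bond against the ring bond?

A: At the transition state, C7-O1 is further along than N4-C2.

B: Now the energies. Under which convention?

A: Here energies are given in electronic energy at B3LYP-D3/TZVP in the gas phase, unless something else is named, and a barrier is counted from the reactant as the data set optimised it on its own. The RGD1 data set reports no path followed from this saddle point at a DFT level; it assigned the saddle point to this reaction with a trained classifier; the energies, at B3LYP-D3/TZVP, are the set's own, and the bond orders and charges are ours, at B3LYP-D3(BJ)/def2-SVP on the set's geometries. The data set lists this step in the opposite direction: the side told here as the reactant is the one that it lists as the product, and the barrier told here is counted from the data set's own energies of the saddle point and of that side.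

B: How high is the climb?

A: The calculation gives a barrier of 66.5 kcal/mol in electronic energy at B3LYP-D3/TZVP in the gas phase (above the reactant as the data set optimised it on its own).

B: And the two sides against each other?

A: The calculation gives a -42.0 kcal/mol reaction energy in electronic energy at B3LYP-D3/TZVP in the gas phase (between the molecules of the two sides, each as the data set optimised it on its own). The way back has a reverse barrier in electronic energy at B3LYP-D3/TZVP in the gas phase (above the product as the data set optimised it on its own) that comes to 108.5 kcal/mol.

B: Item by item, then. The barrier?

A: On the barrier: the blind forecast of 48.0 kcal/mol for the barrier in electronic energy at B3LYP-D3/TZVP in the gas phase (above the reactant as the data set optimised it on its own) was 18.5 kcal/mol too low.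

B: The breaking bond at the methyl carbon?

A: On C7-O1: the blind forecast of 1.95 Å for C7-O1 at the transition state was 0.19 Å too short.

B: The forming one?

A: On C7-N4: the forecast of 2.10 Å for C7-N4 was 0.05 Å too short, which counts as a hit.

B: And the position of the transition state?

A: On that: the blind forecast that the transition state would be central does not hold: the transition state is early.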